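Which bonds have to be made and broken in `c1ccc(O[C:1]2=[CH:5][CH2:6][S:3][CH:4]=[CH:2]2)cc1>>c1ccc(O/[C:1](=[CH:2]/[CH:4]=[S:3])[CH:5]=[CH2:6])cc1`? As drawn, from left to right, this step is a six-electron ring opening of a 2H-thiopyran, in which the bond from sulfur to the saturated ring carbon breaks, to an open-chain thiocarbonyl compound with a cis middle double bond. Start with S3-C6, the one bond you have to break. And what do you have to make? You join no two atoms that were apart; the new double bonds arise between neighbours. S3-C4 rises to a double bond, C6-C5 rises to a double bond, and C1-C2 rises to a double bond, while C5-C1 drops to a single bond and C2-C4 drops to a single bond. What do you have on the left? A six-membered ring of five carbons and one sulfur, with a phenoxy group on one ring carbon. That group is bonded through its oxygen to C1, which carries no hydrogen. C6 is the saturated carbon and carries two hydrogens, and you will find one hydrogen each on C5, C4 and C2. Sulfur has two ring neighbours, C6 and C4. And on the right? An open chain of six atoms, running S3, C4, C2, C1, C5, C6, with S3 bonded to C4 alone and C6 as a methylene end. Each reaction energy is taken between the reactant and the product, each at its lowest located minimum; electronic energies in the gas phase are used throughout; both levels are run on one set of geometries, from B3LYP-D3(BJ)/def2-SVP. This step's reaction energy is 8.5 kcal/mol at B3LYP/def2-SVP and 10.7 kcal/mol at B3LYP-D3(BJ)/def2-SVP; that is a shift of +2.2 kcal/mol. For this class (290 counted steps), the shift has a median of +2.7 kcal/mol, eight of ten from +1.4 kcal/mol to +4.0 kcal/mol; this step, one of those counted, lies inside that span. For a further step in this class, the reaction energy at B3LYP-D3(BJ)/def2-SVP is estimated as the one at B3LYP/def2-SVP plus 2.7 kcal/mol, give or take 1.3 kcal/mol, as far as that span reaches from the median; what the margin covers is the shift's spread among the counted steps, not the error of either level. On this step: 8.5 kcal/mol plus 2.7 kcal/mol gives 11.2 kcal/mol, where B3LYP-D3(BJ)/def2-SVP gives 10.7 kcal/mol, a gap of 0.5 kcal/mol, inside the margin.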